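`C[CH2:6][OH:7].COC[C:4](c1ccc(F)cc1)=[O:1]`

Notes to self, from the drawing outward. C4 is a carbonyl carbon with a double bond to O1. It carries a fluorophenyl ring, with the fluorine on the ring carbon opposite the one bonded to C4, and a methoxymethyl group, whose methylene carbon is bonded to C4. C6 sits in the alcohol partner: it carries a methyl group, H6 and O7, and O7 carries H7. Neither partner holds a metal. Drawn out: `C[CH2:6][OH:7].COC[C:4](c1ccc(F)cc1)=[O:1]>>C[CH:6]=[O:7].COC[C@H:4](c1ccc(F)cc1)[OH:1]`. The step drawn here, read from left to right, is an uncatalysed transfer of two hydrogens from an alcohol to a carbonyl group. Reading the two sides against each other, H6-C4 and H7-O1 form, H6-C6 and O7-H7 break, C6-O7 rises to a double bond and C4-O1 drops to a single bond.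

From the structures alone one would expect a costly step, with no catalyst to polarize the carbonyl group or loosen O7-H7. The forecaster reasoned that the aryl ring and the methoxymethyl group should make C4 a somewhat better hydride acceptor. It expected the methyl group on C6 to help as H6 departs. It thought that this help should be small against the cost of moving a hydride between two carbons. On timing, the forecaster expected H7 to move more easily than H6. It reasoned that H7-O1 would change ahead of H6-C6. It pictured a single transition state on a path of two stages. The forecaster assumed that the heavy atoms at the saddle should stand midway between carbonyl and alcohol at both C4 and C6, so the transition state should be central.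

Now the calculation. The level is B3LYP-D3(BJ)/def2-SVP in the gas phase, the energies are given in electronic energy and a barrier is counted from the complex of the two partners, unless something else is named. Bond orders are Wiberg bond orders in the IAO basis.

Where does the transition state lie? 45% of the stretch of the path in which the bonds change lies before the transition state. Atoms to watch there: H6 between C4 and C6, H7 between O1 and O7. 45% of the way along the stretch of the path in which the bonds change, the electronic energy at B3LYP-D3(BJ)/def2-SVP in the gas phase lies 30.7 kcal/mol above the complex of the two partners; H6-C4 measures 1.34 Å (bond order 0.45), H7-O1 measures 1.18 Å (0.45), H6-C6 measures 1.34 Å (0.46), O7-H7 measures 1.21 Å (0.42). At the transition state, H6-C4, H7-O1, H6-C6 and O7-H7 are about equally far along. On its place along the way, the blind forecast that the transition state would be central holds: the four forming and breaking bonds have made 51% of their change in bond order at the transition state, on average: by that measure (under 40% early, over 60% late) it is central; where it lies on the way, in per cent of the stretch, is another measure.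

The saddle point carries a 35.1 kcal/mol barrier above the complex of the two partners, in electronic energy at ωB97M-V/def2-TZVP//B3LYP-D3(BJ)/def2-SVP in the gas phase. Beside it stands a 30.7 kcal/mol barrier above the complex of the two partners, in electronic energy at B3LYP-D3(BJ)/def2-SVP in the gas phase. The blind forecast of 36.0 kcal/mol for the barrier in electronic energy above the complex of the two partners at B3LYP-D3(BJ)/def2-SVP in the gas phase came out 5.3 kcal/mol too high.

Do H7-O1 and H6-C4 go in step? Along the path H7-O1 and H6-C4 change together. The two bonds that break get their own check. H6-C6 has made half of its change by 45% of the stretch of the path in which the bonds change. O7-H7 has made half of its change by 45% of that stretch. As to the sequence, the blind forecast that H7-O1 would change before H6-C6 along the path stays open: the calculation does not settle it. The forecast that the path would run in two stages does not hold: the path has a single stage.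

Back to H6 and H7 once more. 72% of the way along the stretch of the path in which the bonds change, the electronic energy at B3LYP-D3(BJ)/def2-SVP in the gas phase lies 19.7 kcal/mol above the complex of the two partners; H6-C4 measures 1.12 Å (bond order 0.79), H7-O1 measures 0.99 Å (0.73), H6-C6 measures 1.67 Å (0.11), O7-H7 measures 1.55 Å (0.14). The path goes on beyond the point at 72% of that stretch: the energy there is still 16.2 kcal/mol above the minimum at the product end of the path. The step has a 3.5 kcal/mol reaction energy between the minima at the two ends of the path, in electronic energy at B3LYP-D3(BJ)/def2-SVP in the gas phase.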